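Two bonds have to be made in `[H]/[N:7]=[N:4]/C=O.[NH3:9]>>O=C[N:4]([NH2:7])[NH2:9]`: N7-H9 and N4-N9. One has to be broken, N9-H9, and N4-N7 drops to a single bond. In plain terms, ammonia gives H9 to N7, and its nitrogen N9 attaches to N4, the nitrogen that carries the formyl group. The product has N4 bonded to N7, N9 and the formyl carbon. All of these changes belong to the same step. At the saddle point the reacting atoms form a ring of four atoms: N4, N7, H9 and N9.

The structures of the saddle point and of the minima on both sides were optimised at B3LYP-D3(BJ)/def2-SVP in gas phase. The levels B3LYP/def2-SVP and M06-2X/def2-TZVP enter as single points on those structures.

Anyone planning around this step has plain questions. How high is the barrier? How far does the number shift from one level to another? To put energies on these questions, note that what follows is electronic energy at B3LYP-D3(BJ)/def2-SVP in the gas phase wherever nothing else is named, with each barrier counted from the separated molecules.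

The shifts come first. What does the dispersion term do to the barrier? At B3LYP-D3(BJ)/def2-SVP, in electronic energy, the D3(BJ) dispersion term lowers the barrier, counted from the separated molecules, by 3.1 kcal/mol. What does the remaining single-point level do to it? Set against B3LYP-D3(BJ)/def2-SVP, M06-2X/def2-TZVP//B3LYP-D3(BJ)/def2-SVP raises the barrier, counted from the separated molecules, by 4.8 kcal/mol, both in electronic energy in the gas phase.

Now for the barriers themselves, beginning with the level that produced the structures. The calculation gives a 39.1 kcal/mol barrier in electronic energy above the separated molecules at B3LYP-D3(BJ)/def2-SVP in the gas phase. Next comes a 42.2 kcal/mol barrier in electronic energy above the separated molecules at B3LYP/def2-SVP//B3LYP-D3(BJ)/def2-SVP in the gas phase. The last entry for this saddle point is a 43.9 kcal/mol barrier in electronic energy above the separated molecules at M06-2X/def2-TZVP//B3LYP-D3(BJ)/def2-SVP in the gas phase.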